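Start with me at the reactant end of the path, where every bond still stands as drawn on the left. What do you have on the board? The reaction as drawn is `C[N:2](C)[C:1][CH2:4]C(F)(F)F>>C[N:2](C)/[CH:1]=[CH:4]/C(F)(F)F`.

Read the left side atom by atom. C1 is bonded to just two neighbours, N2 and C4, and it carries no hydrogen at all. N2 bears two methyl groups. C4 carries the trifluoromethyl group, H4 and one further hydrogen. Now read the right side the same way. C1 has the former H4 as a third neighbour, and C4 keeps the trifluoromethyl group and that one further hydrogen. N2 still bears its two methyl groups.

The step drawn here, read from left to right, is a 1,2-shift of hydrogen in a singlet carbene.

The drawing tells you which bonds are at stake: H4-C1 forms and H4-C4 breaks. C4-C1 rises to a double bond. N2-C1 is drawn single on both sides. That leaves you with plain things to ask: how high the climb is, where its top lies, and how the two bonds to H4 stand along the way.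

Two conventions before any numbers. Energies are given in electronic energy at B3LYP-D3(BJ)/def2-SVP in the gas phase, unless something else is named, and a barrier is counted from the minimum at the reactant end of the path. Also, the bond orders are of Wiberg's kind, in the IAO basis.

Now follow the path. H4 is the atom to watch, bonded to C4 on the left of the arrow and to C1 on the right. Where does H4 stand between C4 and C1 on the climb? 7% into the stretch of the path in which the bonds change, the electronic energy at B3LYP-D3(BJ)/def2-SVP in the gas phase stands at 10.8 kcal/mol above the minimum at the reactant end of the path; H4-C1 is 1.76 Å long (bond order 0.06), H4-C4 is 1.12 Å long (0.84).

Keep the same two labels in view, H4-C4 and H4-C1. Their lengths and orders are what you compare at each stop. What do H4-C4 and H4-C1 look like at the next stop? 51% into that stretch the energy stands at 31.3 kcal/mol; H4-C1 is 1.33 Å long (bond order 0.42), H4-C4 is 1.32 Å long (0.48).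

Remember that the point at 51% of that stretch is not the path's end: its energy stands 68.0 kcal/mol above the minimum at the product end of the path. The step as drawn comes out with a -36.7 kcal/mol reaction energy in electronic energy between the minima at the two ends of the path at B3LYP-D3(BJ)/def2-SVP in the gas phase.

Where on the path does the transition state lie? The transition state comes at 55% of the stretch of the path in which the bonds change. How far have the bond changes come there? Judged by how far the bond changes have come at the transition state, 52% on average (under 40% early, over 60% late), the transition state is central; the per cent of the stretch says where it lies on the way, which is another measure. The path runs in one stage.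

Now take the whole climb that H4 makes from C4 to C1. How high is the barrier? The calculation gives a barrier in electronic energy above the minimum at the reactant end of the path at B3LYP-D3(BJ)/def2-SVP in the gas phase that comes to 31.6 kcal/mol. Beside it stands a barrier in electronic energy above the minimum at the reactant end of the path at ωB97M-V/def2-TZVP//B3LYP-D3(BJ)/def2-SVP in the gas phase that comes to 34.5 kcal/mol.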